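In `C/[N+:10]([CH2-:2])=[CH:1]/[C:8](C)=[O:3].CC[C:4]#[CH:5]>>CC[C:4]1=[CH:5][CH2:2][N:10](C)[C@@H:1]1[C:8](C)=[O:3]` the ylide carbon C1 carries an acetyl group, joined through the carbonyl carbon C8, and the new bond C1-C4 forms at this same carbon. The varied group therefore stands directly on a reacting atom. The other ylide end, C2, is a methylene group where the new bond C2-C5 forms, and N10 between the two ends bears a methyl group. In the alkyne `[CH:5]#[C:4]CC` an ethyl group stands on C4, while C5 carries a hydrogen. The second ylide, `[CH2-:2]/[N+:10](C)=[CH:1]\C(C)C`, has an isopropyl group on C1 in place of the acetyl group and meets the same alkyne.

From the structures one would expect the acetyl carbonyl to spread the charge of the ylide and to lower its frontier orbitals. Such a dipole should then be more reactive toward a plain alkyne. The forecaster reasoned that the isopropyl group would give no conjugation and would slightly raise those orbitals. The branched isopropyl group would also hinder the new bond at C1. The forecaster concluded that the acetyl member should have the lower barrier, and it judged the width of the gap as well.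

Here the level is ωB97M-V/def2-TZVP//B3LYP-D3(BJ)/def2-SVP in the gas phase, energies are told in electronic energy and a barrier is measured from the separated molecules, save where something else is named. The blind forecast that the acetyl member would have the lower barrier does not hold: the barrier in electronic energy above the separated molecules at ωB97M-V/def2-TZVP//B3LYP-D3(BJ)/def2-SVP in the gas phase for the acetyl member, 7.2 kcal/mol, is higher than that for the isopropyl member, 2.9 kcal/mol. On the size of the gap, the blind forecast of 3.0 kcal/mol for the gap by which the acetyl member would lie below the other, both barriers taken in electronic energy above the separated molecules at ωB97M-V/def2-TZVP//B3LYP-D3(BJ)/def2-SVP in the gas phase, came out 7.3 kcal/mol too large. Put as one change at C1, the barrier in electronic energy above the separated molecules at ωB97M-V/def2-TZVP//B3LYP-D3(BJ)/def2-SVP in the gas phase of the isopropyl member lies 4.3 kcal/mol below that of the acetyl member.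

The varied group stands on C1. The next bond to ask about is C1-C4. C1-C4 at the transition state of the isopropyl member, 2.55 Å, is shorter than that bond at the transition state of the acetyl member, 2.59 Å. At the methylene end the bond to ask about is C2-C5. C2-C5 at the transition state of the acetyl member, 2.24 Å, is shorter than that bond at the transition state of the isopropyl member, 2.46 Å. Bond by bond within one member, C2-C5 at the transition state of the acetyl member, 2.24 Å, is shorter than C1-C4, 2.59 Å, and C1-C4 at the transition state of the isopropyl member, 2.55 Å, is longer than C2-C5, 2.46 Å.

Bond orders are Wiberg bond orders in the IAO basis, at B3LYP-D3(BJ)/def2-SVP. On that scale, the mean share of their change in bond order that the two forming bonds have made at the transition state of the acetyl member, 24%, and that at the transition state of the isopropyl member, 20%, are about the same. For the isopropyl member alone, C2-C5 and C1-C4 are about equally far along at the transition state of the isopropyl member. How evenly the two new bonds form is expressed by the synchronicity, and the synchronicity at the transition state of the isopropyl member, 0.95, is larger than that at the transition state of the acetyl member, 0.76. The transition state is early in both members.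

Both paths end in a five-membered ring, `CCC1=CCN(C)[C@@H]1C(C)=O` from the acetyl member and `CCC1=CCN(C)[C@H]1C(C)C` from the isopropyl member. The reaction energy in electronic energy between the separate, relaxed molecules of the two sides at ωB97M-V/def2-TZVP//B3LYP-D3(BJ)/def2-SVP in the gas phase for the isopropyl member, -86.4 kcal/mol, is lower than that for the acetyl member, -71.4 kcal/mol. The energies taken directly at the geometry step offer a second comparison of the barriers. The barrier in electronic energy above the separated molecules at B3LYP-D3(BJ)/def2-SVP in the gas phase for the acetyl member, 3.6 kcal/mol, is higher than that for the isopropyl member, -0.1 kcal/mol.

Does the C2-C5 distance at the transition state go along with the barrier in this pair?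

In this pair the lower barrier in electronic energy above the separated molecules at ωB97M-V/def2-TZVP//B3LYP-D3(BJ)/def2-SVP in the gas phase goes with the longer C2-C5 distance at the transition state.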